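I start with the groups. In `C/[CH:4]=[N+:8](/C)[O-:2]`, C4 carries a methyl group and one hydrogen, and it is double-bonded to N8. N8 carries the second methyl group and a formal positive charge. O2 stands on N8 with a formal negative charge. In `S=[C:6]=[N:5]c1ccccc1`, N5 carries the phenyl group and is double-bonded to C6, and C6 is also double-bonded to sulfur.

I write the step out: `C/[CH:4]=[N+:8](/C)[O-:2].S=[C:6]=[N:5]c1ccccc1>>C[C@@H:4]1[N:8](C)[O:2][N:5](c2ccccc2)[C:6]1=S`

I read the new connections off the product. C4-C6 forms. O2-N5 forms. Two bonds form, and the chain C4, N8, O2, N5, C6 closes to a five-membered ring. C4-N8 drops to a single bond. C6-N5 drops to a single bond. The sulfur stays on C6 as a double bond.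

The step drawn here, read from left to right, is a 1,3-dipolar cycloaddition of a nitrone to an isothiocyanate. This way round at the carbon-nitrogen double bond is one of several ways in which these two partners could add: at either double bond of the isothiocyanate group, and either way round at each; calculation alone does not settle which way such partners take in an experiment.

I take the exo saddle point from the calculation. It was optimised at B3LYP-D3(BJ)/def2-SVP, along with the minima on both sides. Every other level here is a single point on those geometries. How high is the barrier at each level? What reaction energy does each level give? How far does each barrier lie from the value at the geometry's own level?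

I fix my terms now: unless something else is named, an energy here is an electronic energy at B3LYP-D3(BJ)/def2-SVP in the gas phase and a barrier is counted from the separated molecules. At the geometry's own level, I find an 18.0 kcal/mol barrier above the separated molecules, in electronic energy at B3LYP-D3(BJ)/def2-SVP in the gas phase. I keep that name of functional and change the basis set, which gives a 25.0 kcal/mol barrier above the separated molecules, in electronic energy at B3LYP-D3(BJ)/def2-TZVP//B3LYP-D3(BJ)/def2-SVP in the gas phase. Next I take a 25.4 kcal/mol barrier above the separated molecules, in electronic energy at M06-2X/6-311+G(d,p)//B3LYP-D3(BJ)/def2-SVP in the gas phase. The third functional on my list comes with a 24.1 kcal/mol barrier above the separated molecules, in electronic energy at ωB97X-D/6-311+G(d,p)//B3LYP-D3(BJ)/def2-SVP in the gas phase. Its second basis set comes with a 27.3 kcal/mol barrier above the separated molecules, in electronic energy at ωB97X-D/def2-TZVP//B3LYP-D3(BJ)/def2-SVP in the gas phase.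

Now the two ends of the step, in the same order. I begin with a reaction energy that comes to 11.8 kcal/mol between the separate, relaxed molecules of the two sides, in electronic energy at B3LYP-D3(BJ)/def2-SVP in the gas phase. The second entry is a reaction energy that comes to 18.8 kcal/mol between the separate, relaxed molecules of the two sides, in electronic energy at B3LYP-D3(BJ)/def2-TZVP//B3LYP-D3(BJ)/def2-SVP in the gas phase. The third is a reaction energy that comes to 9.9 kcal/mol between the separate, relaxed molecules of the two sides, in electronic energy at M06-2X/6-311+G(d,p)//B3LYP-D3(BJ)/def2-SVP in the gas phase. The fourth is a reaction energy that comes to 11.9 kcal/mol between the separate, relaxed molecules of the two sides, in electronic energy at ωB97X-D/6-311+G(d,p)//B3LYP-D3(BJ)/def2-SVP in the gas phase. The fifth is a reaction energy that comes to 13.9 kcal/mol between the separate, relaxed molecules of the two sides, in electronic energy at ωB97X-D/def2-TZVP//B3LYP-D3(BJ)/def2-SVP in the gas phase.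

That leaves the shifts of the barrier, each taken against the geometry's own level. I begin with the same functional: from B3LYP-D3(BJ)/def2-SVP to B3LYP-D3(BJ)/def2-TZVP//B3LYP-D3(BJ)/def2-SVP the barrier, counted from the separated molecules, rises by 7.0 kcal/mol; both barriers are in electronic energy in the gas phase. For the next level, from B3LYP-D3(BJ)/def2-SVP to M06-2X/6-311+G(d,p)//B3LYP-D3(BJ)/def2-SVP the barrier, counted from the separated molecules, rises by 7.4 kcal/mol; both barriers are in electronic energy in the gas phase. I move on to the third functional: from B3LYP-D3(BJ)/def2-SVP to ωB97X-D/6-311+G(d,p)//B3LYP-D3(BJ)/def2-SVP the barrier, counted from the separated molecules, rises by 6.1 kcal/mol; both barriers are in electronic energy in the gas phase. With its second basis set, from B3LYP-D3(BJ)/def2-SVP to ωB97X-D/def2-TZVP//B3LYP-D3(BJ)/def2-SVP the barrier, counted from the separated molecules, rises by 9.3 kcal/mol; both barriers are in electronic energy in the gas phase.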